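For the step `C[S@:5]([CH2:7][CH3:1])=[N:3]S(=O)(=O)c1ccc(Cl)cc1>>[CH2:1]=[CH2:7].C[S:5][NH:3]S(=O)(=O)c1ccc(Cl)cc1`, which bonds have to be made and broken, and what stands at each reacting atom on the two sides?

H1-N3 has to be made, and H1-C1 and C7-S5 have to be broken.

The step drawn here, read from left to right, is a syn elimination of a sulfilimine over five centres, the nitrogen taking the beta hydrogen, giving an alkene and a sulfenamide.

The single reactant is a neutral sulfilimine. S5 has three neighbours: a methyl group, an ethyl chain bound through C7, and N3, to which it is drawn with a double bond. S5 is also drawn with a defined configuration. C7 bears two hydrogens, and C1, the end of the chain, bears three, one of them H1. N3 carries no hydrogen in the reactant. Its other neighbour is the sulfur of a sulfonyl group, which holds two oxygens and a benzene ring with chlorine para to that sulfur.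

The product side consists of two separate molecules. One is ethene, made up of C1 and C7 with two hydrogens on each carbon, and here C1-C7 rises to a double bond. The other is the sulfenamide. In it S5 has two neighbours, the methyl group and N3, is drawn with a single bond to N3, and carries no configuration mark. H1 passes from C1 to N3, which in the sulfenamide has three neighbours: S5, the former H1 and the sulfonyl sulfur. The para-chlorinated benzene ring stands on that sulfonyl group.

All energies are electronic energies in the gas phase; the geometries come from B3LYP-D3(BJ)/def2-SVP and stay the same at both levels; reaction energies are differences between the separate, relaxed molecules of the two sides.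

This step's reaction energy reads 5.7 kcal/mol at M06-2X/def2-TZVP and 6.8 kcal/mol at ωB97M-V/def2-TZVP; the shift is +1.1 kcal/mol.

Over 39 counted steps of this class, shifts run from +0.5 kcal/mol to +1.5 kcal/mol in eight cases of ten, with a median of +1.1 kcal/mol; this step is among those counted and lies inside that span.

For a further step of this class, the reaction energy at ωB97M-V/def2-TZVP is estimated as the one at M06-2X/def2-TZVP plus 1.1 kcal/mol, usually to within 0.6 kcal/mol (how far the span above reaches from its median); that margin is on the change of level alone.

Worked on this step, 5.7 kcal/mol plus 1.1 kcal/mol makes 6.8 kcal/mol: the value at ωB97M-V/def2-TZVP, to the tenth.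

How often such an estimate holds was counted on some computed cases of the class; for further cases it may hold less often.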